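`CC(=O)[C:5]#[N+:9][O-:4].C1CC([CH:3]=[CH2:1])C1`

C5-C3 and O4-C1 are the two bonds that have to be made in `CC(=O)[C:5]#[N+:9][O-:4].C1CC([CH:3]=[CH2:1])C1>>CC(=O)[C:5]1=[N:9][O:4][CH2:1][C@@H:3]1C1CCC1`. As drawn, from left to right, this step is a 1,3-dipolar cycloaddition of a nitrile oxide to an alkene. The nitrile oxide is `CC(=O)[C:5]#[N+:9][O-:4]`. Its reacting chain runs C5, N9, O4: C5 is triply bonded to N9, N9 carries the formal plus charge, and O4, at the end of the chain, carries the formal minus charge. C5 has no hydrogen. Its one other neighbour is the carbonyl carbon of an acetyl group, which puts a methyl ketone directly on a reacting carbon. The alkene is `C1CC([CH:3]=[CH2:1])C1`. Its double bond runs between C1 and C3. C1 is a bare methylene end with two hydrogens. C3 has one hydrogen and carries a cyclobutyl group, a saturated four-membered carbon ring attached through one of its ring carbons. As drawn, neither the cyclobutyl group nor the acetyl group has a bond that changes. The labels fix how the ends pair up: C5 bonds to C3, the substituted alkene carbon, and O4 bonds to the methylene end C1. At the saddle point the reacting atoms form a ring of five atoms. C5-N9 drops to a double bond, and C3-C1 drops to a single bond. The product `CC(=O)[C:5]1=[N:9][O:4][CH2:1][C@@H:3]1C1CCC1` holds a new five-membered ring made of C5, N9, O4, C1 and C3, and the formal charges are gone. C5 now bears the acetyl group and a double bond to N9, C1 is a methylene group bonded to O4, and C3 bears its hydrogen and the cyclobutyl group as a stereocentre, drawn as one hand. Electronic energies in the gas phase, barriers from the separated molecules; both levels on geometries from B3LYP-D3(BJ)/def2-SVP. +4.7 kcal/mol: by so much this step's barrier moves from B3LYP-D3(BJ)/def2-SVP, 5.7 kcal/mol, to ωB97M-V/def2-TZVP, 10.4 kcal/mol. For that change the class's median is +4.9 kcal/mol over 1,453 steps computed alike; eight of ten lie between +3.8 kcal/mol and +5.7 kcal/mol; this step lies inside that span. For a next step of this class computed alike: add the class's median to the barrier at B3LYP-D3(BJ)/def2-SVP and allow for 1.1 kcal/mol: so near the sum came to the barrier at ωB97M-V/def2-TZVP in eight of ten or more of these steps. For this step too the sum came within the allowance: 10.6 kcal/mol, 0.2 kcal/mol from its barrier at ωB97M-V/def2-TZVP.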